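Start with the groups at the reacting atoms, as drawn: `CS[C:5](=[S:4])[O:9][C@@H:7](C)[CH2:1]C#N>>CS[C:5]([SH:4])=[O:9].C/[CH:7]=[CH:1]\C#N`. As drawn, from left to right, this step is a Chugaev elimination.

The left side is one molecule, `CS[C:5](=[S:4])[O:9][C@@H:7](C)[CH2:1]C#N`. C5 is a thiocarbonyl carbon with three substituents: a methylthio group, the doubly bonded sulfur S4 and the singly bonded oxygen O9. O9 links C5 to C7. C7 is a stereocentre and bears a methyl group, one hydrogen, O9 and C1. C1 is a methylene carbon with two hydrogens, H1 and one other, and it also carries the cyano group. The reacting atoms therefore lie along one chain: S4, C5, O9, C7, C1, H1. The methylthio group, the methyl group and the cyano group keep their attachments throughout, and none of their own bonds is on the list of changes.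

Six bonds change. H1-C1 breaks and H1-S4 forms. C7-O9 breaks, which cuts the molecule in two. At the saddle point the reacting atoms S4, C5, O9, C7, C1 and H1 form a ring of six atoms.

The right side has two molecules. One is `CS[C:5](=[O:9])[SH:4]`: O9-C5 rises to a double bond and C5-S4 drops to a single bond. C5 now bears the methylthio group, a doubly bonded oxygen and S4, and S4 now bears the former H1. The other is `C/[CH:7]=[CH:1]\C#N`: C1-C7 rises to a double bond. C7 now bears the methyl group and one hydrogen, C1 the cyano group and one hydrogen, and the stereocentre is gone.

Counted from the reactant at its lowest located minimum; in this class one molecule passes through the saddle point; all at B3LYP-D3(BJ)/def2-SVP in the gas phase, the geometries and harmonic frequencies too. Added here is the change in zero-point energy, the energy that a molecule's vibrations keep even at absolute zero. In electronic energy 36.2 kcal/mol, with zero-point energy 31.2 kcal/mol: this reaction's correction comes to -5.0 kcal/mol. 109 reactions of the class are counted: their median correction is -4.5 kcal/mol, and four of five run from -5.2 kcal/mol to -3.6 kcal/mol. A margin of 0.9 kcal/mol around the electronic barrier less 4.5 kcal/mol took in at least four in five of these reactions: keep it for a further reaction. What the median correction gives here, 31.7 kcal/mol, misses the computed 31.2 kcal/mol by 0.5 kcal/mol: inside the margin.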